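`CC(=O)[N-:3][N+:6](C)=[CH2:5].O=[N+]([O-])[CH:4]=[CH2:2]>>CC(=O)[N:3]1[N:6](C)[CH2:5][C@H:4]([N+](=O)[O-])[CH2:2]1`

`CC(=O)[N-:3][N+:6](C)=[CH2:5].C[CH:4]=[CH2:2]>>CC(=O)[N:3]1[N:6](C)[CH2:5][C@@H:4](C)[CH2:2]1`

The pair shown is made of two reactions of a single class: from left to right as drawn, a 1,3-dipolar cycloaddition of an azomethine imine to an alkene each time.

One group separates the two structures: the nitro member has a nitro group on C4 where the methyl member has a methyl group. Left-hand side of each member: two separate molecules. One is the azomethine imine, with an acetyl group on N3, a negative formal charge on N3 and a positive one on N6; N6 bears a methyl group and is double-bonded to C5, a methylene end. The other is the alkene, where C4 is double-bonded to C2, also a methylene end. Right-hand side of each member: one molecule, a five-membered ring made of N3, N6, C5, C4 and C2. Two bonds form in both members: C5-C4 and N3-C2. The double bond C5-N6 drops to a single bond, and the double bond C4-C2 drops to a single bond. The formal charges on N3 and N6 are gone. Note for later: the changed group sits directly on C4 on both sides, so it stands on an atom whose bonds change, an alkene carbon on the left and a ring carbon bonded to C5 and C2 on the right.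

Structures are not part of the comparison: reactants and products are those of B3LYP-D3(BJ)/def2-SVP, and so are the harmonic frequencies; the reaction energies compared come from the single level B3LYP-D3(BJ)/def2-SVP, for the gas phase; one definition serves both members: right-hand side less left-hand side, taken between the separate, relaxed molecules of the two sides; lower means further towards the negative; at 1.0 kcal/mol or less apart, two reaction energies are too close to call; each free energy is that of ideal gases at 1 atm and 298.15 K; both reactions join two molecules into one; the entropy lost with the free motion of two molecules enters only the free energy, with a plus sign.

The nitro member has a reaction energy of -47.7 kcal/mol in electronic energy, the methyl member one of -47.2 kcal/mol; with a difference of 0.5 kcal/mol no lower member is named.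

In free energy, -30.0 kcal/mol is computed as the reaction energy of the nitro member, -28.8 kcal/mol as that of the methyl member: the nitro member is lower in reaction energy by 1.2 kcal/mol.

The methyl member's reaction energy less the nitro member's equals the energy of an exchange on paper, in which the methyl member's reaction runs forwards and the nitro member's backwards.

Between electronic energy and free energy the shifts in reaction energy are +17.7 kcal/mol for the nitro member, +18.4 kcal/mol for the methyl member: the difference goes from +0.5 kcal/mol to +1.2 kcal/mol, a change of 0.7 kcal/mol.

The count for this class covers 113 pairs built from 146 reactions: one reaction energy shifts by 18.5 kcal/mol and a pair's difference by 0.6 kcal/mol (median sizes); in eight pairs out of ten the difference changes by 1.0 kcal/mol at most; a lower member can be named in electronic energy in 82 pairs: in free energy the same member is lower in 72, the other in none, and the call is too close in 10; this pair was itself counted.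

Given a further pair from this class, take the difference as it stands in electronic energy and use that value in free energy: eight pairs out of ten stay within 1.0 kcal/mol; in 72 of the 82 ranked pairs the lower member stays the same; the 0.6 kcal/mol of a difference compares with 18.5 kcal/mol for a reaction energy on its own: at least double; agreement between the two settings is counted; the accuracy of the harmonic treatment is a separate matter.

In this pair the difference changes by 0.7 kcal/mol, within the rule's 1.0 kcal/mol; and a ranking is possible in free energy (the nitro member lower) but not in electronic energy.

How often such an estimate holds was counted on some computed cases of the class; for further cases it may hold less often.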